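`CO[C@H:8]1[CH2:7][CH:3]=[N:1]1`

A methoxy group sits on C8, and the other two ring carbons carry hydrogen alone: `CO[C@H:8]1[CH2:7][CH:3]=[N:1]1>>CO/[CH:8]=[N:1]\[CH:3]=[CH2:7]`. As drawn, from left to right, this step is a four-electron ring opening of a 1-azetine.

Start with the ring of the reactant. It has four atoms, joined in the order N1, C3, C7, C8 and back to N1. N1 carries no substituent; its two bonds are a double bond to C3 and a single bond to C8. C3 bears one hydrogen. C7 is a plain methylene group between C3 and C8. C8 is the substituted carbon: it bears one hydrogen and the methoxy group, bonded through oxygen. That puts oxygen and nitrogen on the same carbon, and C7 completes its set of neighbours. All four neighbours of C8 differ, and the drawing gives it a defined configuration. The methoxy group lies outside the ring, and its oxygen-methyl bond plays no part in the change as drawn.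

The bond that goes is the ring bond across from the double bond. C7-C8 breaks, and no bond forms between atoms that were unbonded in the reactant. C7-C3 rises to a double bond, N1-C8 rises to a double bond, and C3-N1 drops to a single bond. The product is an open chain with no ring, two double bonds and the nitrogen in the chain. C7 is now a terminal methylene group. C8 keeps its hydrogen and methoxy group, is no longer a stereocentre, and is drawn with the methoxy group cis to the vinyl group across the new double bond.

Both barriers count from the reactant at its lowest located minimum, at B3LYP-D3(BJ)/def2-SVP, with geometries and harmonic frequencies of that level, as an ideal gas at 298.15 K and 1 atm; in this class one molecule passes through the saddle point. From electronic to Gibbs free energy a barrier adds three changes: zero-point energy, thermal enthalpy, and entropy times minus the temperature. A correction of -1.3 kcal/mol leads from 34.6 kcal/mol in electronic energy to 33.3 kcal/mol in free energy. 329 reactions counted for the class: a median correction of -1.6 kcal/mol, four in five between -2.4 kcal/mol and -1.1 kcal/mol; here it lies inside that range. What to try on a further reaction of the class: take off 1.6 kcal/mol, allow a margin of 0.8 kcal/mol; at least four cases in five stayed inside that. Here: 34.6 kcal/mol less 1.6 kcal/mol leaves 33.0 kcal/mol, against 33.3 kcal/mol computed: 0.3 kcal/mol apart, inside the margin.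

How often such an estimate holds was counted on some computed cases of the class; for further cases it may hold less often.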